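Four ways to join the same two molecules: how high is each barrier, and what at the transition state goes with it?

I start with the structures. The diene is `C[C:2]1=[CH:3][CH:1]=[CH:8]C1`, a ring of five carbons with a methyl group on C2. Its diene ends are C2 and C8. The partner is `C[N:4]=[O:7]`, with a double bond between N4 and O7. I commit to the bookkeeping. Two new bonds close a bicyclic product. C1-C3 rises to a double bond. N4-O7 drops to a single bond, and so do C2-C3 and C1-C8.

Now the fork. On the meta paths, C8-N4 forms and C2-O7 forms; the oxygen ends up on the methyl-bearing carbon, as in `C[N:4]1[O:7][C@:2]2(C)[CH:3]=[CH:1][C@H:8]1C2`. On the ortho paths, C2-N4 forms and C8-O7 forms; the nitrogen ends up on the methyl-bearing carbon, as in `CN1O[C@H]2C=C[C@]1(C)C2`. Each of these comes in an exo and an endo version. That makes four paths. In each, the reacting atoms form a ring of six at the transition state.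

My questions are these. Which new bond has come further in each case? Where on the path does each transition state lie? How high are the four barriers?

One convention comes in here: the bond orders are of Wiberg's kind, in the IAO basis and the charges are IAO charges, at B3LYP-D3(BJ)/def2-SVP.

I take the exo meta path. Its saddle point shows C8-N4 at 1.87 Å and C2-O7 at 2.28 Å at the transition state of the exo meta path. As for progress, at the transition state of the exo meta path, C2-O7 is less advanced than C8-N4. As for position, the transition state of the exo meta path is central.

Next, the endo ortho path. The optimised structure has C2-N4 at 1.85 Å and C8-O7 at 2.50 Å at the transition state of the endo ortho path. Here at the transition state of the endo ortho path, C8-O7 is less advanced than C2-N4. Also, the transition state of the endo ortho path is early.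

Next, the exo ortho path. I find C2-N4 at 1.84 Å and C8-O7 at 2.29 Å at the transition state of the exo ortho path. Again I ask about progress, and C2-N4 is further along than C8-O7 at the transition state of the exo ortho path. On position, the transition state of the exo ortho path is central.

Then the endo meta path. Its geometry has C8-N4 at 1.87 Å and C2-O7 at 2.44 Å at the transition state of the endo meta path. In the calculation, at the transition state of the endo meta path, C2-O7 is less advanced than C8-N4. And the transition state of the endo meta path is early.

Geometry is done. Now I need energies, and I fix the convention once: what follows is electronic energy at ωB97M-V/def2-TZVP on geometries from B3LYP-D3(BJ)/def2-SVP in the gas phase wherever nothing else is named, with each barrier counted from the separated molecules.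

The four barriers come out as follows, in rising order of the barrier in electronic energy above the separated molecules at ωB97M-V/def2-TZVP//B3LYP-D3(BJ)/def2-SVP in the gas phase: the endo meta path, 10.8 kcal/mol, and the endo ortho path, 11.3 kcal/mol, about the same; the exo meta path, 19.4 kcal/mol; the exo ortho path, 21.6 kcal/mol. The series spans a range of 10.8 kcal/mol between the lowest and the highest value of the barrier in electronic energy above the separated molecules at ωB97M-V/def2-TZVP//B3LYP-D3(BJ)/def2-SVP in the gas phase in the series.

I look at the two endo paths side by side. Computed, the barrier in electronic energy above the separated molecules at ωB97M-V/def2-TZVP//B3LYP-D3(BJ)/def2-SVP in the gas phase of the endo ortho path and that of the endo meta path lie 0.5 kcal/mol apart, which counts as about the same. The verdict for this pair: the endo meta path and the endo ortho path lie too close to name a winner.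

I keep meta fixed and compare endo with exo. Here the barrier in electronic energy above the separated molecules at ωB97M-V/def2-TZVP//B3LYP-D3(BJ)/def2-SVP in the gas phase of the exo meta path lies 8.6 kcal/mol above that of the endo meta path. Against the exo ortho path, the barrier in electronic energy above the separated molecules at ωB97M-V/def2-TZVP//B3LYP-D3(BJ)/def2-SVP in the gas phase of the exo ortho path lies 10.8 kcal/mol above that of the endo meta path.

What about the product side? The reaction energies stand in rising order of the reaction energy in electronic energy between the separate, relaxed molecules of the two sides at ωB97M-V/def2-TZVP//B3LYP-D3(BJ)/def2-SVP in the gas phase: the endo meta path, -20.9 kcal/mol; the endo ortho path, -19.8 kcal/mol, and the exo ortho path, -19.8 kcal/mol, and the exo meta path, -19.3 kcal/mol, about the same.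

One of the atoms that take part in a new bond on every path is N4. I set its charges side by side, in rising order of the charge on N4 at the transition state: the exo meta path, 0.01 e, and the exo ortho path, 0.02 e, about the same; the endo meta path, 0.05 e, and the endo ortho path, 0.06 e, about the same.

Does the charge on N4 at the transition state go along with the barrier?

Among the four paths, in every pair that differs in both, the lower barrier in electronic energy above the separated molecules at ωB97M-V/def2-TZVP//B3LYP-D3(BJ)/def2-SVP in the gas phase goes with the more positive charge on N4 at the transition state; in one further pair the barrier differs though that charge does not.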